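`C[Si](C)(C)[C:5]1=[C:1](Cl)[C:2](=[O:9])[C:4](=[O:3])[O:6]1>>C[Si](C)(C)[C:5]([C:1](Cl)=[C:2]=[O:9])=[O:6].[C-:4]#[O+:3]`

`Fc1ccc([C:5]2=[C:1](Cl)[C:2](=[O:9])[C:4](=[O:3])[O:6]2)cc1>>[O+:3]#[C-:4].Fc1ccc([C:5](=[O:6])[C:1](Cl)=[C:2]=[O:9])cc1`

As drawn, from left to right, either reaction is a loss of carbon monoxide from a furan-2,3-dione to an alpha-oxoketene.

One group is all that separates these two starting materials: the trimethylsilyl member carries a trimethylsilyl group on C5, and the 4-fluorophenyl member carries a benzene ring there, with fluorine on the ring carbon opposite the point of attachment. Everything else in the drawing is shared. Each molecule is built on a ring of five atoms: O6, C5, C1, C2 and C4. A double bond joins C5 and C1, and C1 bears a chlorine. C2 carries a ketone oxygen, O9. C4 is double-bonded to O3 and single-bonded to the ring oxygen O6, which gives the ring an ester linkage.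

Two bonds break, the same two in both reactions: O6-C4 breaks and C4-C2 breaks. That frees C4 with O3, and C4-O3 rises to the triple bond of carbon monoxide. The ring is now open, and the remaining chain reorganises: O6-C5 rises to a double bond, C1-C5 drops to a single bond, and C2-C1 rises to a double bond. The varied group sits on C5. That atom neither gains nor loses a bonded neighbour, though two of its bonds change order, and it stands next to O6, the atom that loses its bond to C4. The products are carbon monoxide and an open chain: a ketone at C5, with O6 as its oxygen and the varied group on its carbon, joined through C1, which keeps the chlorine, to the ketene end made up of C2 and O9.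

Both media are asked on one set of geometries, optimised in the gas phase; no lower barrier is named where the two lie within 1.0 kcal/mol; the numbers compared are electronic energies at B3LYP-D3(BJ)/def2-SVP; the zero of both barriers is the reactant at its lowest located minimum. The trimethylsilyl member's barrier stands at 33.1 kcal/mol and the 4-fluorophenyl member's at 35.4 kcal/mol in the gas phase: the two lie 2.3 kcal/mol apart, and the trimethylsilyl member has the lower barrier. For the trimethylsilyl member the barrier in a conductor-like polarizable continuum model of acetonitrile is 36.5 kcal/mol, for the 4-fluorophenyl member it is 38.4 kcal/mol; the trimethylsilyl member's is the lower by 1.9 kcal/mol. The change from the gas phase to the conductor-like model of acetonitrile moves the trimethylsilyl member's barrier by +3.4 kcal/mol and the 4-fluorophenyl member's by +3.0 kcal/mol; the gap, the 4-fluorophenyl member's barrier less the trimethylsilyl member's, goes from +2.3 kcal/mol to +1.9 kcal/mol: a move of 0.4 kcal/mol. Taking the counted pairs of the class together, 345 pairs of 238 reactions, a barrier's move has a median size of 3.0 kcal/mol, a gap's move one of 0.4 kcal/mol, and eight of ten gaps move by no more than 0.9 kcal/mol; among the 196 pairs with a called gap in the gas phase the order is the same in the conductor-like model of acetonitrile for 183, the other way round for none and too close to call for 13; this pair is one of those counted. As for a further pair of this class, take the gap in the gas phase as the estimate of the gap in the conductor-like model of acetonitrile, usually to within 0.9 kcal/mol; against a gap's 0.4 kcal/mol, a barrier's own median move is 3.0 kcal/mol: twice as much or more; these numbers are on the change of medium alone, not on how true the continuum model is. For this pair the gap's move is 0.4 kcal/mol: within the 0.9 kcal/mol of eight in ten; the order of the two holds, with the trimethylsilyl member the lower in the gas phase as in the conductor-like model of acetonitrile.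

How often such an estimate holds was counted on some computed cases of the class; for further cases it may hold less often.

With the geometries unchanged, a better level, ωB97M-V/def2-TZVP, gives gas-phase barriers of 33.9 kcal/mol for the trimethylsilyl member and 33.0 kcal/mol for the 4-fluorophenyl member. By those values the two barriers are too close to rank. In acetonitrile, by the same solvent shifts as above, they become 37.3 kcal/mol for the trimethylsilyl member and 36.0 kcal/mol for the 4-fluorophenyl member, so there the 4-fluorophenyl member has the lower barrier, the reverse of the order found above.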